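What is the barrier of this step, and how does its value depend on the level of theory? In the reaction as drawn, `COC(=O)[C:3](C)=[N+:7]=[N-:6].N#C[C:1]#[CH:5]>>COC(=O)[C@@:3]1(C)[N:7]=[N:6][C:1](C#N)=[CH:5]1`, C3 carries a methyl group and an ester group and is bonded to N7, which bears a positive formal charge and is bonded to the terminal N6, with its negative formal charge. In the other molecule, C1 carries the cyano group and is joined by a triple bond to C5, which bears one hydrogen. C3-C5 and N6-C1 form, C3-N7 drops to a single bond, and C5-C1 drops to a double bond. The product is a ring of five atoms. The transition state treated here is the one in which the ester carbonyl group is s-trans to the reacting C3-N7 double bond.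

As drawn, from left to right, this step is a 1,3-dipolar cycloaddition of a diazo compound to an alkyne.

The forecaster reasoned that the ester group made the diazo unit more electron-poor, and that the cyano group made the alkyne electron-poor too. It concluded that the pairing would not be ideally polarised. The forecaster reasoned that trading two pi bonds for two sigma bonds should make the step downhill. It expected the lost conjugation between the ester group and the diazo carbon to temper that gain. The quaternary centre should temper it as well.

For what follows, barriers are counted from the separated molecules; unless something else is named they are given in electronic energy, in the gas phase, at ωB97M-V/def2-TZVP//B3LYP-D3(BJ)/def2-SVP. The calculation gives this saddle point a 13.0 kcal/mol barrier in electronic energy above the separated molecules at ωB97M-V/def2-TZVP//B3LYP-D3(BJ)/def2-SVP in the gas phase. On the height of that saddle point, the blind forecast of 15.0 kcal/mol for the barrier in electronic energy above the separated molecules at ωB97M-V/def2-TZVP//B3LYP-D3(BJ)/def2-SVP in the gas phase was 2.0 kcal/mol too high, which counts as a hit.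

The same structures can be scored at other levels of theory. On the geometries optimised at B3LYP-D3(BJ)/def2-SVP, the saddle point's and those of the minima on both sides, the barrier in electronic energy above the separated molecules in the gas phase comes to 9.8 kcal/mol at B3LYP-D3(BJ)/def2-SVP, 8.7 kcal/mol at B3LYP-D3(BJ)/6-31G(d), 8.5 kcal/mol at PBE0-D3(BJ)/def2-SVP, 12.4 kcal/mol at ωB97X-D/def2-SVP and 13.0 kcal/mol at ωB97M-V/def2-TZVP. Two of these can be set against the level of the geometries. Set against B3LYP-D3(BJ)/def2-SVP, PBE0-D3(BJ)/def2-SVP//B3LYP-D3(BJ)/def2-SVP lowers the barrier, counted from the separated molecules, by 1.2 kcal/mol, both in electronic energy in the gas phase. Set against B3LYP-D3(BJ)/def2-SVP, ωB97X-D/def2-SVP//B3LYP-D3(BJ)/def2-SVP raises the barrier, counted from the separated molecules, by 2.7 kcal/mol, both in electronic energy in the gas phase.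

The path leads on to the ring. The step closes with a -42.7 kcal/mol reaction energy in electronic energy between the minima at the two ends of the path at ωB97M-V/def2-TZVP//B3LYP-D3(BJ)/def2-SVP in the gas phase. The same two minima give a -35.2 kcal/mol reaction energy in electronic energy between the minima at the two ends of the path at B3LYP-D3(BJ)/def2-SVP in the gas phase. The separate molecules give a -48.7 kcal/mol reaction energy in electronic energy between the separate, relaxed molecules of the two sides at ωB97M-V/def2-TZVP//B3LYP-D3(BJ)/def2-SVP in the gas phase. The blind forecast of -52.0 kcal/mol for the reaction energy in electronic energy between the separate, relaxed molecules of the two sides at ωB97M-V/def2-TZVP//B3LYP-D3(BJ)/def2-SVP in the gas phase was 3.3 kcal/mol too low.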